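`C/C(F)=C(/[NH+:7]1CCC1)[O-:2].[OH2:3]`

By which path does this step carry hydrogen from N7 over to O2 through one relay molecule, and how high is its barrier?

Two bonds have to be made, H7-O3 and O2-H3, and two have to be broken, H7-N7 and O3-H3. The reaction as drawn is `C/C(F)=C(/[NH+:7]1CCC1)[O-:2].[OH2:3]>>C/C(F)=C(/[N:7]1CCC1)[OH:2].[OH2:3]`. The step drawn here, read from left to right, is a proton transfer step of an addition of a nitrogen nucleophile to a heterocumulene (the proton moves in the zwitterion over one relay molecule).

The amine part of the organic molecule is a saturated four-membered ring. N7 is the nitrogen of that ring: on the left of the arrow it carries H7 and a positive formal charge, while O2 carries a negative formal charge. The carbon bonded to N7 and O2 is doubly bonded to a carbon that bears a fluorine and a methyl group, and this double bond is drawn on both sides of the arrow. On the right, N7 and O2 are both neutral and O2 carries the former H3. O3 is the oxygen of the relay molecule: it holds H3 on the left and the former H7 on the right. Three heavy atoms thus take part, N7, O3 and O2, and two hydrogens pass between them. What is open is where the transition state lies, how high it stands, and whether the four bonds change together or one after the other.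

For all that comes now, unless something else is named, an energy here is an electronic energy at B3LYP-D3(BJ)/ma-def2-SVP (with p functions on hydrogen) in a conductor-like polarizable continuum model of water and a barrier is counted from the complex of the two partners; the geometries were optimised in that medium too. The charges are IAO charges and the bond orders are of Wiberg's kind, in the IAO basis. The atoms to watch are H7 and H3: 1% of the way along the stretch of the path in which the bonds change, the electronic energy at B3LYP-D3(BJ)/ma-def2-SVP (with p functions on hydrogen) in a conductor-like polarizable continuum model of water lies 0.7 kcal/mol above the complex of the two partners; H7-O3 measures 1.70 Å (bond order 0.12), O2-H3 measures 1.59 Å (0.18), H7-N7 measures 1.05 Å (0.76), O3-H3 measures 1.01 Å (0.70).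

Where does the transition state lie? The transition state is reached at 50% of the stretch of the path in which the bonds change. How high does it stand? The calculation gives a 7.4 kcal/mol barrier at B3LYP-D3(BJ)/ma-def2-SVP (with p functions on hydrogen) in a conductor-like polarizable continuum model of water, in electronic energy, above the complex of the two partners. Beside it stands an 8.2 kcal/mol barrier at ωB97M-V/def2-TZVP//B3LYP-D3(BJ)/ma-def2-SVP (with p functions on hydrogen) in a conductor-like polarizable continuum model of water, in electronic energy, above the complex of the two partners. How far have the four bonds moved there as a set? At the transition state the four forming and breaking bonds stand, on average, at 48% of their change in bond order; under 40% counts as early and over 60% as late, so it is central; the per cent of the stretch measures something else, the place on the way.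

Do the bonds change together or one after the other? Along the path H7-N7 lags behind O3-H3, and along the path H7-O3 and H7-N7 change together. Along the path the bonds change in one stage. At what point of the stretch does each bond reach the midpoint of its change? Around H3, O2-H3 reaches half of its change at 43% of the stretch of the path in which the bonds change, and O3-H3 reaches half of its change at 44% of that stretch. Around H7, H7-O3 reaches half of its change at 59% of that stretch, and H7-N7 reaches half of its change at 59% of that stretch. Which bonds stand further along at the transition state? O2-H3 is further along than H7-O3 at the transition state, and O3-H3 is further along than H7-N7 at the transition state.

At the transition state the atoms to read are again H7 and H3: 50% of the way along the stretch of the path in which the bonds change, the electronic energy at B3LYP-D3(BJ)/ma-def2-SVP (with p functions on hydrogen) in a conductor-like polarizable continuum model of water lies 7.4 kcal/mol above the complex of the two partners; H7-O3 measures 1.42 Å (bond order 0.29), O2-H3 measures 1.10 Å (0.55), H7-N7 measures 1.14 Å (0.60), O3-H3 measures 1.36 Å (0.33). From the point at 50% of that stretch the energy has 9.1 kcal/mol yet to fall to the minimum at the product end of the path. The step has a reaction energy of -1.7 kcal/mol at B3LYP-D3(BJ)/ma-def2-SVP (with p functions on hydrogen) in a conductor-like polarizable continuum model of water, in electronic energy, between the minima at the two ends of the path.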